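What is the barrier of the step `C/[CH:7]=[S+:9]/[O-:5].C=CC(=O)[CH:4]=[CH2:6]>>C=CC(=O)[C@@H:4]1[C@H:7](C)[S:9][O:5][CH2:6]1`, and which number does that word stand for at one saddle point? C7 carries a methyl group and a double bond to S9, and S9 carries O5. C4 bears the carbonyl group, and the carbonyl carbon bears a second vinyl group. C6 is the methylene end of the double bond to C4. C7-C4 and O5-C6 must form, C7-S9 and C4-C6 each drop to a single bond, and a five-membered ring closes. The step drawn here, read from left to right, is a 1,3-dipolar cycloaddition of a sulfine (a thiocarbonyl oxide) to an alkene.

From the structures one would expect the carbonyl group to make the alkene a good acceptor partner for the sulfine. The forecaster reasoned that bonding C7 to the carbonyl-bearing C4 should cost something against the other orientation. For the reaction energy the forecaster reasoned that two new single bonds should replace two pi bonds. A weak sulfur-oxygen bond in the new ring was expected to keep the energy released below that of additions giving only strong bonds.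

What follows is electronic energy at ωB97M-V/def2-TZVP on geometries from B3LYP-D3(BJ)/def2-SVP in the gas phase wherever nothing else is named, with each barrier counted from the separated molecules. The saddle point has a 13.3 kcal/mol barrier in electronic energy above the separated molecules at ωB97M-V/def2-TZVP//B3LYP-D3(BJ)/def2-SVP in the gas phase. The blind forecast of 18.0 kcal/mol for the barrier in electronic energy above the separated molecules at ωB97M-V/def2-TZVP//B3LYP-D3(BJ)/def2-SVP in the gas phase lies 4.7 kcal/mol over the calculated value.

The first correction to the bare electronic energy is zero-point energy, which leads to a 14.9 kcal/mol barrier in electronic energy with zero-point energy above the separated molecules at ωB97M-V/def2-TZVP//B3LYP-D3(BJ)/def2-SVP in the gas phase. Enthalpy comes next, with a 14.2 kcal/mol barrier in enthalpy above the separated molecules at ωB97M-V/def2-TZVP//B3LYP-D3(BJ)/def2-SVP in the gas phase. Free energy then brings a 27.3 kcal/mol barrier in free energy (harmonic, 1 atm) above the separated molecules at ωB97M-V/def2-TZVP//B3LYP-D3(BJ)/def2-SVP in the gas phase. A separate treatment of the low modes yields a 27.7 kcal/mol barrier in free energy (low modes after Grimme, 1 atm) above the separated molecules at ωB97M-V/def2-TZVP//B3LYP-D3(BJ)/def2-SVP in the gas phase. The standard state of a free energy for dissolved molecules is the reference concentration assigned to each species, in place of a reference pressure. Referred to that state, the harmonic treatment yields a 25.4 kcal/mol barrier in free energy (harmonic, 1 M) above the separated molecules at ωB97M-V/def2-TZVP//B3LYP-D3(BJ)/def2-SVP in the gas phase. The low-mode treatment yields a 25.8 kcal/mol barrier in free energy (low modes after Grimme, 1 M) above the separated molecules at ωB97M-V/def2-TZVP//B3LYP-D3(BJ)/def2-SVP in the gas phase.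

The next variable is the method applied to the structures. Keeping the structures of the saddle point and of the minima on both sides as B3LYP-D3(BJ)/def2-SVP gave them, the barrier in electronic energy above the separated molecules in the gas phase is 2.2 kcal/mol at B3LYP-D3(BJ)/def2-SVP, 6.3 kcal/mol at M06-2X/6-311+G(d,p), 16.2 kcal/mol at ωB97X-D/def2-TZVP and 13.3 kcal/mol at ωB97M-V/def2-TZVP. Going from B3LYP-D3(BJ)/def2-SVP to M06-2X/6-311+G(d,p)//B3LYP-D3(BJ)/def2-SVP, in electronic energy in the gas phase, raises the barrier, counted from the separated molecules, by 4.1 kcal/mol. Going from B3LYP-D3(BJ)/def2-SVP to ωB97X-D/def2-TZVP//B3LYP-D3(BJ)/def2-SVP, in electronic energy in the gas phase, raises the barrier, counted from the separated molecules, by 14.0 kcal/mol.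

Continuum solvents come last. Going from the gas phase to a conductor-like polarizable continuum model of toluene at B3LYP-D3(BJ)/def2-SVP, in electronic energy, raises the barrier, counted from the separated molecules, by 1.3 kcal/mol, and going from the gas phase to the SMD (solvation model based on density) continuum model of toluene at B3LYP-D3(BJ)/def2-SVP, in electronic energy, raises the barrier, counted from the separated molecules, by 1.4 kcal/mol. Going from the gas phase to a conductor-like polarizable continuum model of acetonitrile at B3LYP-D3(BJ)/def2-SVP, in electronic energy, raises the barrier, counted from the separated molecules, by 2.3 kcal/mol, and going from the gas phase to the SMD (solvation model based on density) continuum model of acetonitrile at B3LYP-D3(BJ)/def2-SVP, in electronic energy, raises the barrier, counted from the separated molecules, by 1.8 kcal/mol.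

The step ends in the ring `C=CC(=O)[C@H]1COS[C@H]1C`. The path has a -28.7 kcal/mol reaction energy in electronic energy between the minima at the two ends of the path at ωB97M-V/def2-TZVP//B3LYP-D3(BJ)/def2-SVP in the gas phase. It also has a -33.4 kcal/mol reaction energy in electronic energy between the minima at the two ends of the path at B3LYP-D3(BJ)/def2-SVP in the gas phase. The step has a -32.7 kcal/mol reaction energy in electronic energy between the separate, relaxed molecules of the two sides at ωB97M-V/def2-TZVP//B3LYP-D3(BJ)/def2-SVP in the gas phase. The blind forecast of -30.0 kcal/mol for the reaction energy in electronic energy between the separate, relaxed molecules of the two sides at ωB97M-V/def2-TZVP//B3LYP-D3(BJ)/def2-SVP in the gas phase lies 2.7 kcal/mol over the calculated value.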